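In `N[C:8](N(O)O[CH2:1][OH:3])=[O:2]>>N[CH:8](N(O)O[CH:1]=[O:3])[OH:2]`, with C8-H1 and O2-H3 to be made and C1-H1 and O3-H3 to be broken, how high is the barrier of this step, and where does it stand among its like? In this step a carbon-hydrogen bond forms, a hydrogen-oxygen bond forms, a carbon-hydrogen bond breaks, a hydrogen-oxygen bond breaks, a carbon-oxygen single bond becomes a double bond and a carbon-oxygen double bond becomes a single bond; the steps of its class, steps that start from one molecule, taken from two public data sets and computed anew, all share this pattern of bonds between the same elements. The sorting looks at the changing bonds and at which of them share an atom, at nothing beyond in the molecule; the members hold up to 10 non-hydrogen atoms.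

The reactant is one open-chain molecule with two reacting ends. C8 is a carbonyl carbon, double-bonded to O2, and it bears an amino group and a nitrogen that carries a hydroxyl group. That nitrogen also bears the oxygen that leads on to C1, so a nitrogen and an oxygen stand between C8 and C1. C1 is a methylene carbon: it carries H1, a second hydrogen, that chain oxygen and O3, and O3 bears H3. Both hydrogens that change partner start at the C1 end of the chain. H1 passes from C1 to C8, and H3 passes from O3 to O2. At the saddle point the reacting atoms form a ring of six atoms. In the product C1-O3 rises to a double bond, which makes C1 the carbon of a formyl group. C8-O2 drops to a single bond, and C8 is now a saturated carbon bearing the former H1 and the new hydroxyl group of O2.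

Electronic energies in the gas phase, barriers from the minimum at the reactant end of the path; both levels on geometries from B3LYP-D3(BJ)/def2-SVP. The barrier of this step: 51.8 kcal/mol at M06-2X/def2-TZVP; 50.4 kcal/mol at ωB97M-V/def2-TZVP; the move, -1.4 kcal/mol. The class's own record, 80 steps computed alike: a median move of -0.9 kcal/mol, eight of ten from -1.5 kcal/mol to -0.3 kcal/mol: this step lies inside that span. In eight of ten or more of these steps the class's median, added to the barrier at M06-2X/def2-TZVP, gave the barrier at ωB97M-V/def2-TZVP to within 0.6 kcal/mol: on a next step of the class computed alike allow for that much. Taken as it is, this step's barrier at M06-2X/def2-TZVP misses the one at ωB97M-V/def2-TZVP by 1.4 kcal/mol; the sum with the median, 50.9 kcal/mol, is 0.5 kcal/mol off, within the allowance. The 80 steps counted include this step.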